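Groups at the reacting atoms, as drawn in `C[C:6]#[N+:2][CH2-:8].COc1ccccc1[C:7]#[C:9]C>>COc1ccccc1[C:7]1=[C:9](C)[CH2:8][N:2]=[C:6]1C`: a methyl group on C6, two hydrogens on C8, an aryl ring on C7 and a methyl group on C9. The step drawn here, read from left to right, is a 1,3-dipolar cycloaddition of a nitrile ylide to an alkyne.

The ylide is `C[C:6]#[N+:2][CH2-:8]`, a three-atom chain running C6, N2, C8. C6 is triply bonded to N2, N2 carries the formal plus charge, and C8, the methylene end, carries the formal minus charge. N2 stands between the two carbons that take new bonds.

The alkyne is `COc1ccccc1[C:7]#[C:9]C`, with C7 and C9 as its triply bonded carbons. Its aryl ring is a benzene ring with a methoxy group on the ring carbon next to the one bonded to C7.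

Two bonds form. C6-C7 joins the methyl-bearing end of the ylide to the aryl-bearing alkyne carbon, and C8-C9 joins the methylene end to the methyl-bearing alkyne carbon.

The product, `COc1ccccc1[C:7]1=[C:9](C)[CH2:8][N:2]=[C:6]1C`, has a new five-membered ring that contains one nitrogen. In that ring, C7-C9 is drawn as a double bond, N2 is doubly bonded to C6, C8 is a neutral ring methylene, and the formal charges of the ylide are gone.

Geometries from B3LYP-D3(BJ)/def2-SVP; on them electronic energies in the gas phase, barriers from the separated molecules. Between B3LYP/def2-SVP and B3LYP-D3(BJ)/def2-SVP this step's barrier moves by -9.0 kcal/mol: from 14.9 kcal/mol to 5.9 kcal/mol. That move has a median of -6.3 kcal/mol in its class (143 steps computed alike) and runs from -9.1 kcal/mol to -5.2 kcal/mol in eight of ten: this step lies inside that span. Take the barrier at B3LYP/def2-SVP of a next step computed alike and add the median of its class; the barrier at B3LYP-D3(BJ)/def2-SVP should lie within 2.8 kcal/mol of that: eight of ten or more of the counted steps lay inside. For this step the sum of 14.9 kcal/mol and the median is 8.6 kcal/mol; the barrier at B3LYP-D3(BJ)/def2-SVP is 5.9 kcal/mol, 2.7 kcal/mol away, within the allowance; without the median the distance is 9.0 kcal/mol. This step is itself among the 143 steps counted.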